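No bond has to be broken in `C[C:5]#[N+:6][CH2-:3].C[C:1]#[C:8]c1ccoc1>>C[C:5]1=[N:6][CH2:3][C:1](C)=[C:8]1c1ccoc1`, and two have to be made, C5-C8 and C3-C1.

As drawn, from left to right, this step is a 1,3-dipolar cycloaddition of a nitrile ylide to an alkyne.

What is the first molecule on the left? In the nitrile ylide `[CH2-:3][N+:6]#[C:5]C`, C5 carries a methyl group and a triple bond to N6, which bears the formal positive charge. N6 is singly bonded to C3, a methylene end with the formal negative charge.

What does it meet? The alkyne `C[C:1]#[C:8]c1ccoc1` has C1 and C8 as the two carbons of its triple bond. C1 carries a methyl group. C8 carries a furan ring, attached through a ring carbon that has no bond to the ring oxygen.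

What stands on the right? The product `C[C:5]1=[N:6][CH2:3][C:1](C)=[C:8]1c1ccoc1` is a single neutral molecule with a five-membered ring that holds one nitrogen. That ring runs from C5 through N6, C3 and C1 to C8.

Which multiple bonds differ from the left side? The triple bond C8-C1 of the alkyne is a double bond in the ring, and the carbon-nitrogen triple bond of the ylide is a double bond there as well. C3 is a ring methylene between N6 and C1.

One set of geometries, optimised at B3LYP-D3(BJ)/def2-SVP, serves both levels; the comparison is of electronic energies in the gas phase; a reaction energy is the difference between the separate, relaxed molecules of the two sides.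

From B3LYP-D3(BJ)/def2-SVP to ωB97M-V/def2-TZVP this step's reaction energy goes from -90.4 kcal/mol to -95.2 kcal/mol: a shift of -4.8 kcal/mol.

Within the class, over 296 counted steps, the median shift is -2.9 kcal/mol and eight of ten fall between -4.5 kcal/mol and -2.2 kcal/mol; this step, one of those counted, lies under that span.

For a further step of this class, the estimate of the reaction energy at ωB97M-V/def2-TZVP is the value at B3LYP-D3(BJ)/def2-SVP less 2.9 kcal/mol; the margin is 1.6 kcal/mol, as far as that span reaches from the median; the margin is on the shift between the two levels alone, not on how accurate either level is.

On this step: -90.4 kcal/mol less 2.9 kcal/mol gives -93.3 kcal/mol; the value computed at ωB97M-V/def2-TZVP is -95.2 kcal/mol; the difference, 1.9 kcal/mol, is outside the margin.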